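`CN(C)C(=O)[CH:7]=[N+:5]=[N-:2].C[C:8]#[C:6]C`

Five atoms make up the ring in which the bonds change: C7, N5, N2, C6 and C8. Trust nothing yet that the drawing cannot show, and begin with the drawing itself: `CN(C)C(=O)[CH:7]=[N+:5]=[N-:2].C[C:8]#[C:6]C>>CN(C)C(=O)[C@@H:7]1[N:5]=[N:2][C:6](C)=[C:8]1C`. As drawn, from left to right, this step is a 1,3-dipolar cycloaddition of a diazo compound to an alkyne.

Read the left side atom by atom. C7 carries one hydrogen and the dimethylamide group, and a double bond joins it to N5. N5 bears a formal plus charge and is joined by a double bond to N2, which bears a formal minus charge. In the partner, a triple bond joins C6 to C8, and each of the two carries one methyl group. On the right, a double bond joins N5 to N2, another joins C6 to C8, and single bonds tie C7 to N5 and to C8. Neither formal charge remains there. C7 keeps its hydrogen and the dimethylamide group.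

Two bonds form, C7-C8 and N2-C6, and they close the ring. C7-N5 drops to a single bond. C8-C6 is drawn triple on the left and double on the right.

All of that comes from the drawing alone, and a drawing holds no energy. A sceptic wants to know what every number rests on. Unless the sentence names something else, read every energy as electronic energy at B3LYP-D3(BJ)/def2-SVP in the gas phase and every barrier as measured from the complex of the two partners. The bond orders are of Wiberg's kind, in the IAO basis and the charges are IAO charges.

How high is the climb to the transition state? The calculation arrives at a barrier of 23.2 kcal/mol in electronic energy above the complex of the two partners at B3LYP-D3(BJ)/def2-SVP in the gas phase. A second level gives a barrier of 25.5 kcal/mol in electronic energy above the complex of the two partners at ωB97M-V/def2-TZVP//B3LYP-D3(BJ)/def2-SVP in the gas phase.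

Where does the transition state lie? The transition state comes at 32% of the stretch of the path in which the bonds change.

How far have the two forming bonds come at that point? Early or late is judged here by the bond orders: on average the two forming bonds have come 27% of their way at the transition state (early under 40%, late over 60%), which makes it early; the place on the way, in per cent of the stretch, is a second measure.

Turn now to the atoms C7, C8, N2 and C6. 50% of the way along the stretch of the path in which the bonds change, the electronic energy at B3LYP-D3(BJ)/def2-SVP in the gas phase lies 17.1 kcal/mol above the complex of the two partners; C7-C8 measures 2.01 Å (bond order 0.58), N2-C6 measures 2.10 Å (0.51).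

What do the same two contacts measure near the close of the stretch? 99% of the way along that stretch, the energy lies at -33.3 kcal/mol; C7-C8 measures 1.54 Å (bond order 0.98), N2-C6 measures 1.55 Å (1.00).

Yet the path goes on beyond the point at 99% of that stretch: the energy there is still 9.1 kcal/mol above the minimum at the product end of the path. The path as a whole yields a reaction energy that comes to -42.4 kcal/mol in electronic energy between the minima at the two ends of the path at B3LYP-D3(BJ)/def2-SVP in the gas phase.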